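In `[CH2:4]=[S+:5][O-:7].c1ccc([C:2]#[CH:6])nc1>>c1ccc([C:2]2=[CH:6][CH2:4][S:5][O:7]2)nc1` a pyridine ring sits on the alkyne carbon C2, joined through the ring carbon next to the ring nitrogen, and a lone hydrogen sits on the other alkyne carbon, C6, the terminal end of the triple bond. The step drawn here, read from left to right, is a 1,3-dipolar cycloaddition of a sulfine (a thiocarbonyl oxide) to an alkyne. The three-atom partner `[CH2:4]=[S+:5][O-:7]` is a chain of carbon, sulfur and oxygen: C4 is a methylene end bearing two hydrogens and double-bonded to S5, S5 carries a formal positive charge, and O7, singly bonded to S5, carries a formal negative charge. Its two outer atoms, C4 and O7, are the atoms that take up new bonds. The alkyne `[CH:6]#[C:2]c1ccccn1` offers C2 and C6 as its two reacting atoms, and the pyridine ring is drawn unchanged on both sides. Two bonds form: C4-C6 links the methylene end to the hydrogen-bearing alkyne carbon, and O7-C2 links the oxygen to the carbon that carries the pyridine ring. Of the two possible pairings of the ends, the one drawn places oxygen on the substituted alkyne carbon. In the same step C4-S5 drops to a single bond and C6-C2 drops to a double bond. The product `[CH:6]1=[C:2](c2ccccn2)[O:7][S:5][CH2:4]1` has a new five-membered ring, made up of C2, C6, C4, S5 and O7 and free of formal charges, in which C2 bears the pyridine ring and O7, and C6 keeps its hydrogen. On geometries from B3LYP-D3(BJ)/def2-SVP throughout: electronic energies in the gas phase, with barriers from the separated molecules. This step's barrier is 19.5 kcal/mol at M06-2X/def2-TZVP and 20.2 kcal/mol at ωB97M-V/def2-TZVP: it moves by +0.7 kcal/mol. The class's own record, 511 steps computed alike: a median move of -0.5 kcal/mol, eight of ten from -1.1 kcal/mol to +0.2 kcal/mol: this step lies over the upper end of that span. The class's median move, -0.5 kcal/mol, is small: what counts on a next step of this class computed alike is the allowance: the barrier at M06-2X/def2-TZVP with the median added came within 0.7 kcal/mol of the barrier at ωB97M-V/def2-TZVP in eight of ten or more of these steps. This step's own sum, 19.0 kcal/mol, misses its barrier at ωB97M-V/def2-TZVP by 1.2 kcal/mol: more than the allowance.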